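Start with the groups at the reacting atoms in this drawing: `COC(=O)[N-:4]/[N+:8](C)=[N:5]/C.CC(=O)O[CH:2]=[CH2:3]>>COC(=O)[N:4]1[N:8](C)[N:5](C)[C@H:2](OC(C)=O)[CH2:3]1`. As drawn, from left to right, this step is a 1,3-dipolar cycloaddition of an azimine to an alkene. The azimine is a chain of three nitrogens, N4, N8 and N5. N4, at one end of the chain, carries the formal negative charge and a methoxycarbonyl group, with the carbonyl carbon attached directly to it. N8, the middle nitrogen, carries the formal positive charge and a methyl group. N5, at the other end, carries a methyl group and is drawn with a double bond to N8. The alkene is vinyl acetate, and its two reacting carbons differ. C2 carries one hydrogen and the acetate oxygen. C3 is the methylene end, with two hydrogens. Neither carbon carries a carbon group apart from its partner in the double bond.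

The two ends of the azimine meet the two ends of the alkene. N5 bonds to C2, the carbon with the acetate oxygen, and N4 bonds to C3, the methylene end. The N5-C2 bond forms and the N4-C3 bond forms in the same step. N5-N8 drops to a single bond, and C2-C3 drops to a single bond. The product is a neutral five-membered ring of three nitrogens and two carbons, with the formal charges on N4 and N8 gone. N4 now bears C3 beside its methoxycarbonyl group, and C2 now bears N5 beside its acetate oxygen and is drawn as a stereocentre of one defined configuration.

The geometries come from B3LYP-D3(BJ)/def2-SVP; the barriers, electronic energies in the gas phase, count from the separated molecules. The transition state computed for this step is the endo one. At M06-2X/def2-TZVP this step's barrier is 15.8 kcal/mol, at ωB97M-V/def2-TZVP 15.5 kcal/mol: a move by -0.3 kcal/mol. Among the 154 steps of its class computed alike the median move is -0.6 kcal/mol; between -1.4 kcal/mol and +0.2 kcal/mol lie eight of ten: this step lies inside that span. What to allow for on a next step of this class computed alike: 0.8 kcal/mol around the barrier at M06-2X/def2-TZVP with the class's median added, as in eight of ten or more of these steps. Held against this step: the sum, 15.2 kcal/mol, lies 0.3 kcal/mol from the barrier at ωB97M-V/def2-TZVP, 15.5 kcal/mol: inside the allowance.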